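`COc1cccc([C@@H:6]2[CH:8]=[CH:9][CH2:3][S@:2](=O)[O:5]2)c1>>COc1cccc(/[CH:6]=[CH:8]/[CH:9]=[CH2:3])c1.O=[S:2]=[O:5]` is the 3-methoxyphenyl member, `O=[N+]([O-])c1cccc([C@H:6]2[CH:8]=[CH:9][CH2:3][S@@:2](=O)[O:5]2)c1>>O=[N+]([O-])c1cccc(/[CH:6]=[CH:8]/[CH:9]=[CH2:3])c1.O=[S:2]=[O:5]` the 3-nitrophenyl member. The two reactions drawn here belong to one class: read from left to right, each is a retro-hetero-Diels-Alder loss of sulfur dioxide from a sultine to a diene.

One change separates the two structures: the group on the benzene ring attached to C6 is a methoxy group in the 3-methoxyphenyl member and a nitro group in the 3-nitrophenyl member. The labelled atoms are the same in both, and these notes cover the pair at once.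

Each reactant is a six-membered ring, the sultine: C6, C8, C9, C3, S2 and O5 in sequence, closed by the O5-C6 bond. S2 carries one further oxygen, double-bonded and outside the ring. C8 and C9 are the alkene carbons, C3 is a methylene between C9 and S2, and C6 holds one hydrogen, the aryl group and O5.

Two bonds break: C3-S2 and C6-O5. No bond forms between atoms that start apart. Within the old ring, C9-C8 drops to a single bond, while C3-C9, C8-C6 and O5-S2 each rise to a double bond.

Now the position of the changed group. The aryl ring is attached at C6, an atom that gives up a bond. The methoxy or nitro group stands meta to that attachment point, three bonds from C6: on no reacting atom, next to none, further off.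

Each reaction gives two molecules. One is sulfur dioxide, built from S2, O5 and the other oxygen. The other is a diene with double bonds at C8-C6 and C3-C9, the aryl group on its C6 end and C3 as its methylene end.

The kind of energy and the level stay the same throughout: electronic energy, at B3LYP-D3(BJ)/def2-SVP; the energies in both media rest on the geometries optimised in the gas phase; at 1.0 kcal/mol or less a gap counts as too close to call; a barrier means, for both members, the height above the reactant at its lowest located minimum.

In the gas phase one finds a barrier of 16.1 kcal/mol for the 3-methoxyphenyl member and of 17.2 kcal/mol for the 3-nitrophenyl member: the two lie 1.1 kcal/mol apart, and the 3-methoxyphenyl member has the lower barrier.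

In a conductor-like polarizable continuum model of toluene the calculation gives 15.6 kcal/mol for the 3-methoxyphenyl member and 16.8 kcal/mol for the 3-nitrophenyl member, a gap of 1.2 kcal/mol with the 3-methoxyphenyl member as the lower.

From the gas phase to the conductor-like model of toluene the 3-methoxyphenyl member's barrier moves by -0.5 kcal/mol and the 3-nitrophenyl member's by -0.4 kcal/mol; the gap, the 3-nitrophenyl member's barrier less the 3-methoxyphenyl member's, goes from +1.1 kcal/mol to +1.2 kcal/mol: a move of 0.1 kcal/mol.

With 240 pairs of 221 reactions of this class counted, barriers move by 0.3 kcal/mol in the median, gaps by 0.2 kcal/mol, each taken without its sign; in eight of ten pairs the gap moves by 0.4 kcal/mol at most; of the 117 pairs whose gap is called in the gas phase, the order in the conductor-like model of toluene is the same in 112, the reverse in none and too close to call in 5; this pair is among those counted.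

Turning to a further pair of the class, take the gap in the gas phase as the estimate of the gap in the conductor-like model of toluene, usually to within 0.4 kcal/mol; a barrier by itself moves by 0.3 kcal/mol in the median, more than a gap (0.2 kcal/mol) but less than twice as far; how true the continuum model is lies outside these numbers.

With 0.1 kcal/mol, the move of this pair's gap lies within the allowance of 0.4 kcal/mol; and the order stands: the lower barrier is the 3-methoxyphenyl member's in the gas phase and in the conductor-like model of toluene.

How often such an estimate holds was counted on some computed cases of the class; for further cases it may hold less often.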